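`COC(=O)C[C:1]#[N+:2][S-:4].FC(F)(F)[C:8]#[CH:9]`

Two bonds have to be made, C1-C8 and S4-C9, and no bond has to be broken outright: C1-N2 and C8-C9, each drawn as a triple bond in its reactant, are drawn as ring bonds in the product. The two reactants are `COC(=O)C[C:1]#[N+:2][S-:4]` and `FC(F)(F)[C:8]#[CH:9]`, and the product is `COC(=O)C[c:1]1[n:2][s:4][cH:9][c:8]1C(F)(F)F`.

The ester-bearing reactant is an open chain. A methyl ester group is attached through its carbonyl carbon to a methylene carbon, and this methylene carbon is bonded to C1. C1 is triply bonded to N2, and N2 is singly bonded to S4, which ends the chain. As drawn, N2 carries a formal positive charge and S4 a formal negative charge, so the molecule is neutral overall. The atoms C1, N2 and S4 form a linear-drawn unit of three atoms, and the two atoms that react, C1 and S4, stand at its ends. The methylene carbon is the only substituent on C1; N2 and S4 carry no further group.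

The second reactant is a terminal alkyne of three carbons. C9 carries a hydrogen atom, and C8 carries the trifluoromethyl group.

The product is an isothiazole, and its ring has five atoms. Going round that ring, one meets C1, N2, S4, C9 and C8 in turn. N2 and S4 remain neighbours. The trifluoromethyl group stays on C8, which lies beside C1. The methylene carbon stays on C1, with the ester group still at its far end, so the two substituents occupy neighbouring ring carbons. C9 keeps its hydrogen atom and lies between C8 and S4.

As drawn, this reaction is a 1,3-dipolar cycloaddition of a nitrile sulfide to an alkyne; a card of that class is counted over 59 such reactions that we have computed ourselves, each with a path that joins its two ends; all of them vary in the group on the nitrile sulfide's carbon and in the group on the triple bond. At ωB97M-V/def2-TZVP//B3LYP-D3(BJ)/def2-SVP in the gas phase, all energies are electronic; a barrier counts from the separated molecules. Eight of ten barriers of the card lie between 5.0 kcal/mol and 13.3 kcal/mol; the median is 6.8 kcal/mol. Tried on its own members, each left out in turn, the median of the others misses the calculated barrier by 3.2 kcal/mol on the mean; 37% of these estimates lie within two kcal/mol. Left out in its turn, this reaction is given 7.2 kcal/mol. Computed for this reaction itself, the barrier is 5.5 kcal/mol. Against the card's middle eight tenths this barrier lies inside the span. The estimate is 1.7 kcal/mol too high; this miss is smaller than the card's mean error, 3.2 kcal/mol. At the saddle point, for C1-C8 eight of ten of the card's reactions have 2.31 Å to 2.45 Å, the card estimates 2.40 Å, and the calculation gives 2.40 Å; for S4-C9 eight of ten of the card's reactions have 2.55 Å to 2.75 Å, the card estimates 2.65 Å, and the calculation gives 2.67 Å. Judged by how far the bond changes have come, the transition state is early.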